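Among the bonds to be made and broken in `COC(OC)[C:7]1=[CH:4][S:3][C@H:5]1C>>COC(OC)/[C:7]([CH:4]=[S:3])=[CH:5]\C`, the one that breaks is S3-C5, which joins the sulfur to the saturated ring carbon. As drawn, from left to right, this step is a four-electron ring opening of a 2H-thiete. The reactant is a ring of four atoms: S3 is bonded to C4 and C5, and C7 lies between C4 and C5, with a double bond from C7 to C4. C4 carries one hydrogen. C7 carries a dimethoxymethyl group, a carbon with two methoxy groups and one hydrogen. C5 is a stereocentre and carries a methyl group and one hydrogen. With S3-C5 broken, the ring opens to a chain. S3-C4 rises to a double bond, and sulfur ends the chain as the terminal atom of a thioaldehyde. C4-C7 drops to a single bond. C7-C5 rises to a double bond, and C5 is now an alkene carbon, its stereocentre gone. Across this new double bond, the methyl group stands on the same side as the dimethoxymethyl group and opposite C4. The two barriers are taken from the reactant at its lowest located minimum; one level serves throughout, B3LYP-D3(BJ)/def2-SVP, for geometries and harmonic frequencies too; free energies are for an ideal gas at 1 atm, 298.15 K; in this class one molecule passes through the saddle point. The Gibbs free energy of activation is the electronic barrier plus the changes in zero-point energy and thermal enthalpy, plus the entropy term, which is minus the temperature times the change in entropy. This step's correction, -1.6 kcal/mol, is the barrier in free energy, 19.2 kcal/mol, less the electronic barrier, 20.8 kcal/mol. -0.4 kcal/mol is the entropy term by itself: translation and nearly all rotation of the single molecule carry through to the saddle point unchanged. The median of the corrections over 106 counted steps of this class is -1.2 kcal/mol; between -1.9 kcal/mol and -0.5 kcal/mol lie four of five; the step told here lies inside that range. With only the electronic barrier of a further step in hand: take off 1.2 kcal/mol, keep 0.7 kcal/mol as margin; at least four of five counted steps lay inside. Here: 19.6 kcal/mol with the median correction, 19.2 kcal/mol by the calculation: 0.4 kcal/mol apart, inside the margin.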